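`CC(C)C[C@@H:1]1[C:2](C)=[CH:6][C:5]1=O`

What does this four-membered ring become when its C1-C5 bond breaks, and what stands on the atoms involved?

Begin with the groups on the reacting atoms in `CC(C)C[C@@H:1]1[C:2](C)=[CH:6][C:5]1=O>>CC(C)C/[CH:1]=[C:2](/C)[CH:6]=[C:5]=O`. C1 is a ring carbon that carries one hydrogen and an isobutyl group, and it is drawn as a stereocentre. Its neighbour C2 carries a methyl group, C6 carries one hydrogen, and C5 carries the carbonyl oxygen.

The step drawn here, read from left to right, is an electrocyclic ring opening of a cyclobutenone to a vinylketene.

On the left stands a cyclobutenone with a four-membered ring. Its ring runs from C1 through C2 and C6 to C5 and back to C1, with the double bond between C2 and C6. On the right stands an open chain. The bond C1-C5 breaks, and the ring is gone with it. C2-C1 rises to a double bond, C6-C2 drops to a single bond, and C5-C6 rises to a double bond. On the product side C1 is an alkene carbon with its hydrogen and its isobutyl group, and the drawing places that group trans to the methyl group across C2-C1. C5 now ends the chain, doubly bonded to both C6 and its oxygen.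

The energies are electronic, in the gas phase; both levels are run on one set of geometries, from B3LYP-D3(BJ)/def2-SVP; by reaction energy is meant the difference between the reactant and the product, each at its lowest located minimum.

At B3LYP-D3(BJ)/def2-SVP this step's reaction energy is -2.0 kcal/mol; at ωB97M-V/def2-TZVP it is -0.6 kcal/mol: a shift of +1.4 kcal/mol.

Over 919 counted steps of this class, the shift has a median of +2.6 kcal/mol, eight of ten from +1.2 kcal/mol to +4.1 kcal/mol; this step is among those counted and lies inside that span.

Given a further step of the class, add 2.6 kcal/mol to its reaction energy at B3LYP-D3(BJ)/def2-SVP to estimate the one at ωB97M-V/def2-TZVP, allowing 1.5 kcal/mol, that span's farthest reach from its median; that margin is on the change of level alone.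

This step by the rule: -2.0 kcal/mol plus 2.6 kcal/mol comes to 0.6 kcal/mol; the calculation at ωB97M-V/def2-TZVP has -0.6 kcal/mol; the difference, 1.2 kcal/mol, is inside the margin.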